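Faced with `C[N+:5](=[CH2:7])[N-:3]C(=O)C(F)(F)F.C[CH:8]=[CH2:9]>>C[N:5]1[CH2:7][C@@H:8](C)[CH2:9][N:3]1C(=O)C(F)(F)F`, the forecaster reasoned that C7 would be the more reactive end of the dipole.

The step drawn here, read from left to right, is a 1,3-dipolar cycloaddition of an azomethine imine to an alkene. To keep the roles apart, partner A is `[CH2:7]=[N+:5](C)[N-:3]C(=O)C(F)(F)F`, which bears N3, N5 and C7, and partner B is `[CH2:9]=[CH:8]C`, which bears C8 and C9. The drawing can be read directly. N5 carries a methyl group and stands doubly bonded to C7, and N3 carries the trifluoroacetyl group. C8 bears a methyl group, and C9 is the terminal carbon of the alkene. The bonds C7-C8 and N3-C9 form. C7-N5 drops to a single bond, and C8-C9 drops to a single bond. The product as drawn holds a five-membered ring.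

The forecaster reasoned that the methyl group on C8 would stabilise positive character developing at that carbon. It thought that the trifluoroacetyl group would make N3 less nucleophilic. From this it concluded that the C7-C8 contact should be the shorter one at the transition state and that the N3-C9 contact should be the longer one. The forecaster judged the step clearly exothermic because sigma bonds would be gained at the cost of pi bonds. It assumed that bond formation would be modest at both ends. The forecaster concluded that the transition state should be early. For the height of the barrier, the forecaster judged partner B neither strongly electron-rich nor electron-poor. It expected a barrier somewhat above those of activated alkenes. It also reasoned that the functional would stabilise the complex of the two partners and enlarge a barrier counted from it.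

The calculation can now be taken item by item, beginning with the geometry. The optimised transition state carries a single imaginary frequency of 338i cm-1, and the path runs in one stage. In this structure the new carbon-carbon contact appears as C7-C8 measuring 2.20 Å at the transition state. The forecast of 2.20 Å for C7-C8 turned out exactly right, which counts as a hit. The new nitrogen-carbon contact appears as N3-C9 measuring 2.29 Å. For this second distance, the forecast of 2.40 Å for N3-C9 turned out 0.11 Å too long, which counts as a hit. In the product the two bonds end up as C7-C8 measuring 1.54 Å at the product end of the path and N3-C9 measuring 1.48 Å. Turning to the motion at the saddle point, C7-C8 makes up 77% of the stretching of the two forming bonds in the imaginary mode, while N3-C9 makes up 23% of the stretching of the two forming bonds in the imaginary mode.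

Lengths alone leave open how far the bonding has come, and that question needs a definition: the bond orders are of Wiberg's kind, in the IAO basis and the charges are IAO charges, at B3LYP-D3(BJ)/def2-SVP. The saddle point has C7-C8 with a bond order of 0.36 at the transition state and N3-C9 with a bond order of 0.27. The two bonds of the drawn partners stand at C7-N5 with a bond order of 1.39 and C8-C9 with a bond order of 1.56. Relative to the whole path, C7-C8 stands at 37% of its change in bond order, and N3-C9 stands at 27% of its change in bond order. The two forming bonds have made 32% of their change in bond order on average. The same structure has a synchronicity of 0.85 at the transition state. The blind forecast that the transition state would be early holds: the saddle point is early.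

The frontier orbitals of the two partners come next. On their pairing, the gap from the HOMO of partner A to the LUMO of partner B at B3LYP-D3(BJ)/def2-SVP, 7.2 eV, is larger than the gap from the HOMO of partner B to the LUMO of partner A at B3LYP-D3(BJ)/def2-SVP, 4.6 eV.

Energies remain. Unless the sentence names something else, read every energy as electronic energy at ωB97M-V/def2-TZVP on geometries from B3LYP-D3(BJ)/def2-SVP in the gas phase and every barrier as measured from the complex of the two partners. The cost of bringing each partner to its shape at the saddle point can be set out separately: the electronic distortion energy of partner B at B3LYP-D3(BJ)/def2-SVP in the gas phase, 6.7 kcal/mol, is smaller than that of partner A, 15.5 kcal/mol. Split into its parts, the 15.5 kcal/mol of electronic energy to distort partner A, the 6.7 kcal/mol of electronic energy to distort partner B and the electronic interaction energy of -15.6 kcal/mol between them add up to the barrier of 6.6 kcal/mol in electronic energy above the separated molecules at B3LYP-D3(BJ)/def2-SVP in the gas phase. Between the ends of the path lies a -41.6 kcal/mol reaction energy at ωB97M-V/def2-TZVP//B3LYP-D3(BJ)/def2-SVP in the gas phase, in electronic energy, between the minima at the two ends of the path. The step itself comes out with a 12.8 kcal/mol barrier at ωB97M-V/def2-TZVP//B3LYP-D3(BJ)/def2-SVP in the gas phase, in electronic energy, above the complex of the two partners. The blind forecast of 16.0 kcal/mol for the barrier in electronic energy above the complex of the two partners at ωB97M-V/def2-TZVP//B3LYP-D3(BJ)/def2-SVP in the gas phase turned out 3.2 kcal/mol too high.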